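Start with the structure as drawn, `[H]/[N:4]=[C:7](\N)[CH:5](N)[C:1]#N`. C5 is a saturated carbon that carries one hydrogen, an amino group and the cyano group, whose carbon is C1. Its neighbour C7 carries a second amino group and is doubly bonded to the imine nitrogen N4, which bears a hydrogen. In `N#[C:1][NH:4]/[C:7](N)=[CH:5]\N` the cyano group sits on N4.

Which bonds must change? N4-C1 forms and C5-C1 breaks. The C7-N4 bond drops to a single bond, and C5-C7 rises to a double bond. The reacting atoms N4, C7, C5 and C1 form a ring of four atoms at the transition state.

What would one expect from the structures alone? The forecaster reasoned that the cyano group could leave with negative charge. It reasoned that the fragment left over would be a cation spread over N4, C7 and C5 and supported by the nitrogen lone pairs. The forecaster concluded that C5-C1 would stretch first and that C1 would bond to N4 only afterwards. The forecaster thought that full charge separation would be costly with no solvent around, so C1 should stay partly bonded throughout. It reasoned that this heterolytic stretch would set the barrier and that the amino groups would bring the cost down. The forecaster pictured a transition state in the middle of the path. No intermediate was expected behind it, and the path should run in one stage.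

Two conventions come before any number. For the energies, energies are given in electronic energy at B3LYP-D3(BJ)/def2-SVP in the gas phase, unless something else is named, and a barrier is counted from the minimum at the reactant end of the path. For the bonds, charges are IAO charges and bond orders are Wiberg bond orders in the IAO basis.

Where do C1 and its two partners stand at the start of the stretch? In the calculation, 1% into the stretch of the path in which the bonds change, the electronic energy at B3LYP-D3(BJ)/def2-SVP in the gas phase stands at 21.7 kcal/mol above the minimum at the reactant end of the path; N4-C1 is 2.12 Å long (bond order 0.10), C5-C1 is 1.50 Å long (0.98).

How high is the top? The path passes over a barrier in electronic energy above the minimum at the reactant end of the path at B3LYP-D3(BJ)/def2-SVP in the gas phase that comes to 67.3 kcal/mol. A single-point energy on the same geometry yields a barrier in electronic energy above the minimum at the reactant end of the path at ωB97M-V/def2-TZVP//B3LYP-D3(BJ)/def2-SVP in the gas phase that comes to 71.8 kcal/mol. On the height, the blind forecast of 36.0 kcal/mol for the barrier in electronic energy above the minimum at the reactant end of the path at B3LYP-D3(BJ)/def2-SVP in the gas phase was 31.3 kcal/mol too low.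

Where on the path does that top lie? By the computed path, the transition state comes at 60% of the stretch of the path in which the bonds change. The blind forecast that the transition state would be central does not hold: judged by how far the bond changes have come, the transition state is late.

What remains of the bond from C1 to C5 beyond the top, and what has become of the bond to N4? On the product side, 74% into the stretch of the path in which the bonds change, the electronic energy at B3LYP-D3(BJ)/def2-SVP in the gas phase stands at 62.8 kcal/mol above the minimum at the reactant end of the path; N4-C1 is 1.40 Å long (bond order 1.03), C5-C1 is 2.06 Å long (0.29).

Is there a resting place anywhere along the way? The blind forecast that the path would run in one stage holds: the path has a single stage.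

The sequence of the two bonds at C1 is the remaining question. As computed, N4-C1 reaches half of its change at 41% of the stretch of the path in which the bonds change, while C5-C1 reaches half of its change at 61% of that stretch. Regarding the sequence, the blind forecast that C5-C1 would change before N4-C1 along the path has the numbers leaning against it: they put N4-C1 ahead, though not by enough on every measure for a firm call.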